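The starting molecule, `C[C@:9]1([CH:8]=O)[CH:3]=[CH:6][CH:2]=[C:4]1C(F)(F)F`, is built on a five-membered carbon ring. One ring carbon, C9, carries a methyl group and a formyl group, whose carbon is C8. In the ring, C9 is bonded to C3, which bears one hydrogen, and to C4, which bears the trifluoromethyl group. The drawn double bonds of the ring are C3-C6 and C2-C4.

The reaction as drawn is `C[C@:9]1([CH:8]=O)[CH:3]=[CH:6][CH:2]=[C:4]1C(F)(F)F>>C[C:9]1=[C:4](C(F)(F)F)[CH:2]=[CH:6][C@@H:3]1[CH:8]=O`. C8-C3 forms and C8-C9 breaks, and the formyl group ends up on C3, beside the hydrogen that C3 already bears. C9 keeps its methyl group and C4 keeps its trifluoromethyl group. In the drawing, C9-C4 and C6-C2 each rise to a double bond, while C3-C6 and C2-C4 each drop to a single bond.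

The step drawn here, read from left to right, is a [1,5]-sigmatropic shift of an acyl group around a cyclopentadiene ring.

How high is the saddle point between these two structures? Energies are given in electronic energy at ωB97M-V/def2-TZVP//B3LYP-D3(BJ)/def2-SVP in the gas phase, unless something else is named, and a barrier is counted from the reactant at its lowest located minimum. For this step the calculation finds a barrier in electronic energy above the reactant at its lowest located minimum at ωB97M-V/def2-TZVP//B3LYP-D3(BJ)/def2-SVP in the gas phase that comes to 14.4 kcal/mol.

That is one number for one saddle point. What becomes of it when the geometries stay as they are and the level of theory changes? The barrier in electronic energy above the reactant at its lowest located minimum in the gas phase, always with the saddle point and the minima on both sides as optimised at B3LYP-D3(BJ)/def2-SVP, comes to 14.2 kcal/mol at B3LYP-D3(BJ)/def2-SVP, 15.1 kcal/mol at ωB97X-D/def2-SVP, 13.8 kcal/mol at ωB97X-D/def2-TZVP and 14.4 kcal/mol at ωB97M-V/def2-TZVP.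

How far do the two remaining levels stand from the level that supplied the geometries? Set against B3LYP-D3(BJ)/def2-SVP, ωB97X-D/def2-SVP//B3LYP-D3(BJ)/def2-SVP moves the barrier, counted from the reactant at its lowest located minimum, by 0.9 kcal/mol, which counts as about the same, both in electronic energy in the gas phase. Likewise, set against B3LYP-D3(BJ)/def2-SVP, ωB97X-D/def2-TZVP//B3LYP-D3(BJ)/def2-SVP moves the barrier, counted from the reactant at its lowest located minimum, by 0.4 kcal/mol, which counts as about the same, both in electronic energy in the gas phase.

One question about the barrier remains open: what happens to it once a continuum surrounds the molecule? Going from the gas phase to a conductor-like polarizable continuum model of acetonitrile at B3LYP-D3(BJ)/def2-SVP, in electronic energy, moves the barrier, counted from the reactant at its lowest located minimum, by 0.7 kcal/mol, which counts as about the same, and going from the gas phase to the SMD (solvation model based on density) continuum model of acetonitrile at B3LYP-D3(BJ)/def2-SVP, in electronic energy, moves the barrier, counted from the reactant at its lowest located minimum, by 0.5 kcal/mol, which counts as about the same. With the other solvent, going from the gas phase to a conductor-like polarizable continuum model of toluene at B3LYP-D3(BJ)/def2-SVP, in electronic energy, moves the barrier, counted from the reactant at its lowest located minimum, by 0.4 kcal/mol, which counts as about the same, and going from the gas phase to the SMD (solvation model based on density) continuum model of toluene at B3LYP-D3(BJ)/def2-SVP, in electronic energy, moves the barrier, counted from the reactant at its lowest located minimum, by 0.2 kcal/mol, which counts as about the same.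

Where does the step lead, once the formyl group stands on C3 and the methyl-bearing carbon has joined the ring's double bonds? The step shows a reaction energy of 0.7 kcal/mol in electronic energy between the minima at the two ends of the path at B3LYP-D3(BJ)/def2-SVP in the gas phase. It ends with a reaction energy of 0.0 kcal/mol in electronic energy between the minima at the two ends of the path at ωB97M-V/def2-TZVP//B3LYP-D3(BJ)/def2-SVP in the gas phase.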